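`C/[CH:8]=[CH:9]/[CH:6]=[CH2:4].C=C[CH:7]=[O:2]`

Let me start with what is drawn. Each diene carries one group on C8, and C8 is a reacting atom. C9, next to it, and C6 carry no group. C4 is a bare methylene end at the far side of the chain. The partner is always the aldehyde `C=C[CH:7]=[O:2]`, with C7 as its carbonyl carbon and O2 as its oxygen. C7 also holds the alkene end of the aldehyde.

I write out the methyl case: `C/[CH:8]=[CH:9]/[CH:6]=[CH2:4].C=C[CH:7]=[O:2]>>C=C[C@@H:7]1[C@@H:8](C)[CH:9]=[CH:6][CH2:4][O:2]1`. The same six bonds change in all four members. I go through them one at a time. C8-C7 forms. C4-O2 forms. C9-C6 rises to a double bond. C8-C9 drops to a single bond. C6-C4 drops to a single bond. C7-O2 drops to a single bond. At the transition state the reacting atoms form a ring of six atoms: C8, C9, C6, C4, O2 and C7. The product `C=C[C@H]1OCC=C[C@@H]1C` has a ring of five carbons and one oxygen, and the alkene end of the aldehyde stays outside that ring.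

Now what differs. Four groups sit on the same carbon. `[CH2:4]=[CH:6]/[CH:9]=[CH:8]/C` has the methyl group, `[CH2:4]=[CH:6]/[CH:9]=[CH:8]/OC` the methoxy group, `[CH2:4]=[CH:6]/[CH:9]=[CH:8]/C(C)=O` the acetyl group and `[CH2:4]=[CH:6]/[CH:9]=[CH:8]/OC(C)=O` the acetoxy group. I sort them by the atom bound to C8. In the methyl and acetyl members that atom is carbon. In the methoxy and acetoxy members it is oxygen. I sort them a second way, by a carbonyl inside the group. The acetyl member has one bound directly to C8. The acetoxy member has one with an oxygen between it and C8. The methyl and methoxy members have none. So C8-C7 forms at the very carbon that bears the group, while C4-O2 forms at the far end of the chain. I keep both sortings in mind.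

What would one guess from the structures alone? The forecaster reasoned that the carbonyl partner would be electron-poor. It expected the barrier to depend on how electron-rich the diene was. Donors on C8 should narrow the orbital gap to the carbonyl, and acceptors should widen it. The forecaster judged methoxy the strongest donor of the set, and it expected the lowest barrier there. The acetoxy oxygen should share its lone pair with the ester carbonyl, and its barrier should sit above the methoxy one. The methyl group should donate only weakly, and it should come next. The forecaster thought that the acetyl group would pull density out of the diene. It expected the highest barrier of all for that pairing of two electron-poor partners.

Now I need energies, and for those I go to the calculation: barriers are counted from the separated molecules; unless something else is named they are given in electronic energy, in the gas phase, at ωB97M-V/def2-TZVP//B3LYP-D3(BJ)/def2-SVP. Each member's transition state is the exo one; the endo paths are not compared here. The blind forecast that the barriers would rise in the order the methoxy member, the acetoxy member, the methyl member and the acetyl member does not hold: in rising order of the barrier in electronic energy above the separated molecules at ωB97M-V/def2-TZVP//B3LYP-D3(BJ)/def2-SVP in the gas phase: the acetyl member, 26.3 kcal/mol; the acetoxy member, 27.4 kcal/mol; the methyl member, 28.6 kcal/mol; the methoxy member, 32.1 kcal/mol. Across the series the calculation spans a range of 5.8 kcal/mol between the lowest and the highest value of the barrier in electronic energy above the separated molecules at ωB97M-V/def2-TZVP//B3LYP-D3(BJ)/def2-SVP in the gas phase in the series. Beside it I keep a range of 5.4 kcal/mol between the lowest and the highest value of the barrier in electronic energy above the separated molecules at B3LYP-D3(BJ)/def2-SVP in the gas phase in the series.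

I take one quantity at a time, and the reaction energies come next. In rising order of the reaction energy in electronic energy between the separate, relaxed molecules of the two sides at ωB97M-V/def2-TZVP//B3LYP-D3(BJ)/def2-SVP in the gas phase: the acetoxy member, -23.8 kcal/mol; the methyl member, -22.5 kcal/mol; the acetyl member, -20.8 kcal/mol; the methoxy member, -18.0 kcal/mol. Does the reaction energy go along with the barrier here? Among the four members, in four of the six pairs that differ in both, the lower barrier in electronic energy above the separated molecules at ωB97M-V/def2-TZVP//B3LYP-D3(BJ)/def2-SVP in the gas phase goes with the lower reaction energy between the separate, relaxed molecules of the two sides, in the other two with the higher: the two do not go one way together.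

I turn to the transition states themselves. The transition state is central in all four members. The oxygen end and the carbon end each get their own look. In rising order of the length of C4-O2 at the transition state: the acetyl member, 1.82 Å, and the methoxy member, 1.83 Å, about the same; the acetoxy member, 1.89 Å, and the methyl member, 1.89 Å, about the same. For the carbon end, the calculation has a C8-C7 distance of 2.29 Å at the transition state of the acetyl member and a C8-C7 distance of 2.16 Å at the transition state of the acetoxy member. The remaining two members show a C8-C7 distance of 2.18 Å at the transition state of the methyl member and a C8-C7 distance of 2.20 Å at the transition state of the methoxy member.

Distances are one measure, and bond orders are another. I fix the convention for those and for the charges: the bond orders are of Wiberg's kind, in the IAO basis and the charges are IAO charges, at B3LYP-D3(BJ)/def2-SVP. How far has C8-C7 come? In rising order of the share of its change in bond order that C8-C7 has made at the transition state: the acetyl member, 32%; the methoxy member, 39%, and the acetoxy member, 40%, and the methyl member, 41%, about the same. Then the oxygen end, member by member. C4-O2 has covered 52% of the way to its product bond order at the transition state of the acetyl member, and C4-O2 has covered 46% of the way to its product bond order at the transition state of the methyl member. C4-O2 has covered 47% of the way to its product bond order at the transition state of the acetoxy member, and C4-O2 has covered 52% of the way to its product bond order at the transition state of the methoxy member.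

Now the charges, starting at C8, where the groups sit. In rising order of the charge on C8 at the transition state: the acetyl member, -0.24 e; the methyl member, -0.13 e; the acetoxy member, 0.03 e; the methoxy member, 0.06 e. Does the charge on C8 at the transition state go along with the barrier here? Among the four members, in five of the six pairs that differ in both, the lower barrier in electronic energy above the separated molecules at ωB97M-V/def2-TZVP//B3LYP-D3(BJ)/def2-SVP in the gas phase goes with the more negative charge on C8 at the transition state, in the other one with the more positive.

Now C7, the carbonyl carbon of the aldehyde. The calculation places 0.18 e on C7 at the transition state of the acetyl member and 0.14 e on C7 at the transition state of the acetoxy member. The remaining two members carry 0.13 e on C7 at the transition state of the methyl member and 0.11 e on C7 at the transition state of the methoxy member. Does the charge on C7 at the transition state go along with the barrier here? Among the four members, in every pair that differs in both, the lower barrier in electronic energy above the separated molecules at ωB97M-V/def2-TZVP//B3LYP-D3(BJ)/def2-SVP in the gas phase goes with the more positive charge on C7 at the transition state; in two further pairs the barrier differs though that charge does not.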